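I start at the reactant end of the path, and I start with the drawing. Here is the step as drawn: `O=C1CC[N+:4](=[CH2:6])[N-:5]1.FC(F)[C:2]#[CH:3]>>O=C1CC[N:4]2[CH2:6][CH:3]=[C:2](C(F)F)[N:5]12`. As drawn, from left to right, this step is a 1,3-dipolar cycloaddition of an azomethine imine to an alkyne.

I read the left side atom by atom. One reactant is a five-membered ring holding a carbonyl group, two methylene groups and two nitrogens. N4 carries the positive formal charge. It also carries a double bond to the methylene carbon C6, which stands outside the ring. N5 carries the negative formal charge. It sits between N4 and the carbonyl carbon. The other reactant is an alkyne. C3 is its terminal carbon and bears a hydrogen. C2 bears the difluoromethyl group.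

Now the right side. C6 is bonded to C3. N5 is bonded to C2. That gives me the two bonds that form: C6-C3 and N5-C2. I compare the old bonds as well. C6-N4 is double on the left and single on the right. C3-C2 is triple on the left and double on the right. The new ring contains N4, C6, C3, C2 and N5. The product as drawn holds two five-membered rings.

I have the bonds. What I lack is the energy profile. I fix my terms now. Energies are given in electronic energy at B3LYP-D3(BJ)/def2-SVP in the gas phase and a barrier is counted from the complex of the two partners, unless something else is named. Bond orders are Wiberg bond orders in the IAO basis and charges are IAO charges.

I follow two pairs of atoms along the path: C6 with C3, and N5 with C2. 25% into the stretch of the path in which the bonds change, the electronic energy at B3LYP-D3(BJ)/def2-SVP in the gas phase stands at 10.4 kcal/mol above the complex of the two partners; C6-C3 is 2.33 Å long (bond order 0.21), N5-C2 is 2.41 Å long (0.15).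

Two things stay open, and I take them in turn. Where does the transition state lie? 35% of the stretch of the path in which the bonds change lies before the transition state. And how does it stand by the bond orders? Early or late is judged here by the bond orders: on average the two forming bonds have come 27% of their way at the transition state (early under 40%, late over 60%), which makes it early; the place on the way, in per cent of the stretch, is a second measure. The path runs in one stage.

How high is the transition state? The calculation gives a barrier of 11.5 kcal/mol at B3LYP-D3(BJ)/def2-SVP in the gas phase, in electronic energy, above the complex of the two partners. Beside it I set a barrier of 14.1 kcal/mol at ωB97M-V/def2-TZVP//B3LYP-D3(BJ)/def2-SVP in the gas phase, in electronic energy, above the complex of the two partners.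

Now I return to C6-C3 and N5-C2. 98% into the stretch of the path in which the bonds change, the electronic energy at B3LYP-D3(BJ)/def2-SVP in the gas phase stands at 37.6 kcal/mol below the complex of the two partners; C6-C3 is 1.53 Å long (bond order 1.00), N5-C2 is 1.51 Å long (0.98). The point at 98% of that stretch is not the path's end: its energy stands 16.2 kcal/mol above the minimum at the product end of the path. The step carries a -53.8 kcal/mol reaction energy at B3LYP-D3(BJ)/def2-SVP in the gas phase, in electronic energy, between the minima at the two ends of the path.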